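At first sight of the two structures, the forecaster judged the ester-bearing double bond of the quinone ring to be strongly electron-poor. As drawn, from left to right, this step is a 1,3-dipolar cycloaddition of a nitrile oxide to an alkene. In the labelled structures, partner A is `C=C[C:1]#[N+:4][O-:2]`, which bears C1, O2 and N4, and partner B is `COC(=O)[C:6]1=[CH:7]C(=O)C=CC1=O`, which bears C6 and C7. Partner A is a short chain: a vinyl group stands on C1, C1 is triple-bonded to N4, and N4 carries the formal positive charge while O2 carries the formal negative charge. Partner B is a six-membered ring with two carbonyl groups; the ester group stands on C6, and C7 carries a hydrogen. In the product C1 is bonded to C7 and O2 to C6, so a five-membered ring of C1, N4, O2, C6 and C7 closes on the six-membered ring. Two bonds form, C1-C7 and O2-C6, C1-N4 drops to a double bond, and C7-C6 drops to a single bond.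

The forecaster reasoned that the main interaction should be donation from the nitrile oxide into the empty orbital of the ring double bond. That orbital was expected to be largest on C7, the carbon remote from the ester. The forecaster inferred that C1 would reach C7 first. O2 was expected to trail at C6, a carbon bearing both the ester and a flanking carbonyl. The carbon-carbon distance should therefore be the shorter of the two at the saddle point, with the carbon-oxygen distance clearly behind it. The forecaster reasoned that both partners were activated and that this should ease the barrier. With long forming bonds, the transition state should lie early on the path.

The calculation locates a saddle point with a single imaginary frequency of 399i cm-1, and the path has a single stage. The first question is how far apart the reacting atoms stand there. The optimised structure has a C1-C7 distance of 2.09 Å at the transition state. The forecast of 2.15 Å for C1-C7 is 0.06 Å longer than the calculated value and counts as a hit. For comparison, the path ends with a C1-C7 distance of 1.52 Å at the product end of the path. The second contact of the ring appears in the same structure as an O2-C6 distance of 2.31 Å at the transition state. The forecast of 2.50 Å for O2-C6 is 0.19 Å longer than the calculated value. Its end point is an O2-C6 distance of 1.45 Å at the product end of the path.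

The frontier orbitals of the two separated molecules are the next thing to place. The calculation puts the HOMO of partner A at -6.8 eV at B3LYP-D3(BJ)/def2-SVP and the LUMO of partner B at -3.9 eV at B3LYP-D3(BJ)/def2-SVP. Across the pair, the gap from the HOMO of partner A to the LUMO of partner B at B3LYP-D3(BJ)/def2-SVP, 2.9 eV, is smaller than the gap from the HOMO of partner B to the LUMO of partner A at B3LYP-D3(BJ)/def2-SVP, 6.0 eV.

Charges and bond orders describe the saddle point from another side. In what comes next, by bond order is meant the Wiberg bond order in the IAO basis, by charge the IAO charge, at B3LYP-D3(BJ)/def2-SVP. Between the two molecules, partner A has given up 0.11 e of charge at the transition state, and partner B has taken up 0.11 e of charge at the transition state. On the oxygen terminus, the path runs from O2 with a charge of -0.35 e at the reactant end of the path to O2 with a charge of -0.27 e at the transition state.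

The two new bonds stand at a bond order of 0.36 for C1-C7 and a bond order of 0.21 for O2-C6. The three remaining bonds of the ring carry a bond order of 2.01 for C1-N4, a bond order of 1.45 for C7-C6 and a bond order of 1.43 for N4-O2. Bond by bond, C1-C7 has covered 37% of the way to its product bond order, and O2-C6 has covered 22% of the way to its product bond order. The motion across the saddle point can be divided in the same way: C1-C7 makes up 74% of the stretching of the two forming bonds in the imaginary mode, and O2-C6 makes up 26% of the stretching of the two forming bonds in the imaginary mode. The pair of forming bonds is described by a synchronicity of 0.74 at the transition state. The two forming bonds have made 29% of their change in bond order on average at the transition state. The blind forecast that the transition state would be early holds: the saddle point is early.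

What remains is the energy. For the energies, barriers are counted from the separated molecules; unless something else is named they are given in electronic energy with zero-point energy, in the gas phase, at ωB97M-V/def2-TZVP//B3LYP-D3(BJ)/def2-SVP. The overall step comes with a reaction energy of -41.5 kcal/mol in electronic energy with zero-point energy between the separate, relaxed molecules of the two sides at ωB97M-V/def2-TZVP//B3LYP-D3(BJ)/def2-SVP in the gas phase. For the climb to the saddle point, the calculation arrives at a barrier in electronic energy with zero-point energy above the separated molecules at ωB97M-V/def2-TZVP//B3LYP-D3(BJ)/def2-SVP in the gas phase that comes to 7.8 kcal/mol. The blind forecast of 10.0 kcal/mol for the barrier in electronic energy with zero-point energy above the separated molecules at ωB97M-V/def2-TZVP//B3LYP-D3(BJ)/def2-SVP in the gas phase lies 2.2 kcal/mol over the calculated value.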